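`C1C[C:6]([CH:9]=[CH2:8])=[CH:7]C1.O=[N+]([O-])[CH:2]=[CH2:4]>>O=[N+]([O-])[C@@H:2]1[C@H:7]2CCC[C:6]2=[CH:9][CH2:8][CH2:4]1` is the nitro member, `C1C[C:6]([CH:9]=[CH2:8])=[CH:7]C1.O=C[CH:2]=[CH2:4]>>O=C[C@H:2]1[C@@H:7]2CCC[C:6]2=[CH:9][CH2:8][CH2:4]1` the formyl member. One class holds both reactions shown: taken from left to right as drawn, either one is a Diels-Alder reaction.

One change separates the two: the group on C2 is a nitro group in the nitro member, bonded through its nitrogen, and a formyl group in the formyl member, bonded through its carbon. Left-hand side of each: two separate molecules. One is the diene `C1C[C:6]([CH:9]=[CH2:8])=[CH:7]C1`, a five-membered ring with the C6-C7 double bond in the ring and the C8-C9 double bond attached at C6. The other is a two-carbon alkene, C4-C2, with a terminal methylene at C4 and the varied group at C2. Right-hand side of each: one molecule, with a new six-membered ring made of C2, C4, C8, C9, C6 and C7, fused to the five-membered ring along C6-C7. Two new bonds appear: C8-C4 and C7-C2. As drawn, no bond breaks outright. C4-C2, C8-C9 and C6-C7 each drop to a single bond, and C9-C6 rises to a double bond. The varied group sits directly on C2 on both sides, so it stands on an atom whose bonds change, and C2 is an end of the new bond C7-C2.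

The reaction energies compared are electronic ones, for the gas phase; reaction energies are ranked with their signs, the more negative being the lower, and not ranked at 1.0 kcal/mol or less apart; at neither level is a structure relaxed again: reactants and products stand as optimised at B3LYP-D3(BJ)/def2-SVP; both reaction energies are defined alike: the difference between the separate, relaxed molecules of the two sides, with the left-hand side subtracted.

At M06-2X/def2-TZVP the reaction energy of the nitro member is -48.4 kcal/mol and that of the formyl member -41.2 kcal/mol; the nitro member's reaction energy is the lower of the two, by 7.2 kcal/mol.

At ωB97M-V/def2-TZVP the nitro member shows a reaction energy of -50.4 kcal/mol, the formyl member one of -43.2 kcal/mol, so that the nitro member lies 7.2 kcal/mol lower.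

Subtracting the nitro member's reaction energy from the formyl member's gives the energy of a formal exchange: the formyl member's reaction forwards, the nitro member's backwards.

As the level changes, the nitro member's reaction energy shifts by -2.0 kcal/mol, the formyl member's by -2.0 kcal/mol; the difference is +7.2 kcal/mol both times: unchanged to the tenth.

The count for this class covers 3,579 pairs built from 3,823 reactions: signs aside, the median is 2.6 kcal/mol for a reaction energy's shift and 0.2 kcal/mol for a difference's change, and 0.4 kcal/mol bounds the change in eight pairs out of ten; a lower member can be named at M06-2X/def2-TZVP in 2,149 pairs: at ωB97M-V/def2-TZVP the same member is lower in 2,058, the other in none, and the call is too close in 91; this pair was itself counted.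

For one more pair from the class, the difference at ωB97M-V/def2-TZVP can be put equal to the one at M06-2X/def2-TZVP, a rule that is off by 0.4 kcal/mol or less eight times out of ten; in 2,058 of the 2,149 ranked pairs the lower member stays the same; single reaction energies are shifted at least twice as much, 2.6 kcal/mol against 0.2 kcal/mol in the median; the counts compare one setting with the other and give no verdict on either level.

The rule holds exactly here: the difference is the same to the tenth at both settings; the nitro member stays the lower member, at M06-2X/def2-TZVP and at ωB97M-V/def2-TZVP.

How often such an estimate holds was counted on some computed cases of the class; for further cases it may hold less often.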